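Question: which bonds change, and between which labelled atoms, in the step `C[N+:3](C)([CH2:4][C:9](C1CC1)=[CH2:5])[O-:2]>>C[N:3](C)[O:2][CH2:5][C:9](C1CC1)=[CH2:4]`?

In the reactant, N3 bears a formal positive charge and carries two methyl groups, O2 with a formal negative charge, and the methylene carbon C4. As drawn, from left to right, this step is a [2,3]-Meisenheimer rearrangement of an allylic amine oxide. C4 is joined to C9, and C9 carries a cyclopropyl group and a double bond to the terminal methylene carbon C5. The atoms O2, N3, C4, C9 and C5 form one chain in the reactant, with O2 and C5 at its two ends. One bond forms and one breaks: C5-O2 forms, and C4-N3 breaks. Between the carbons, C5-C9 drops to a single bond and C9-C4 rises to a double bond. The product carries no formal charge on N3 or O2, and O2 links N3 to C5. C4 is the terminal methylene carbon of the product.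

One level serves throughout, B3LYP-D3(BJ)/def2-SVP, and the energies are electronic; barriers are heights above the reactant at its lowest located minimum; the structures are the gas-phase ones throughout, and a solvent model is laid on them in single-point calculations. This step has a barrier of 13.1 kcal/mol in the gas phase and one of 15.7 kcal/mol in a conductor-like polarizable continuum model of toluene, a shift of +2.6 kcal/mol with the change of medium. Taking the 91 counted steps of the class together, the shift of the barrier has +2.4 kcal/mol as its median and +1.1 kcal/mol to +3.1 kcal/mol as the span of eight in ten; this step is one of the counted; it lies within that span. For a further step that belongs to this class, the class's rule gives that step's barrier in the conductor-like model of toluene as the one in the gas phase plus 2.4 kcal/mol; the margin on that is 1.3 kcal/mol, the span's greatest distance from the median; the margin is on the shift alone, not on how true the continuum model is; more than half of the median shift is margin here (1.3 kcal/mol of 2.4 kcal/mol): the direction carries to a further step, the size much less so. Worked through for this step, 13.1 kcal/mol plus 2.4 kcal/mol equals 15.5 kcal/mol; the calculation in the conductor-like model of toluene gives 15.7 kcal/mol, a distance of 0.2 kcal/mol, inside the margin; had nothing been added, 2.6 kcal/mol would lie between the two. This step's gas-phase barrier is better taken from ωB97M-V/def2-TZVP, which on the same geometries gives 23.7 kcal/mol.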